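Which bonds have to be made and broken, atom by atom, in `O=c1o[cH:7][cH:4][cH:1][c:3]1F.c1ccc([C:8]#[CH:9])nc1>>O=C1O[C@H:7]2[CH:4]=[CH:1][C@:3]1(F)[CH:9]=[C:8]2c1ccccn1`?

The step drawn here, read from left to right, is a Diels-Alder reaction of a 2-pyrone with an alkyne.

Two bonds form, C3-C9 and C7-C8, and each joins a carbon of the pyrone to a carbon of the alkyne. No connection between atoms is drawn as broken, and the product contains every atom of both molecules.

What are the two molecules on the left? The first is a six-membered ring of five carbons and one oxygen, with a carbonyl group on the carbon next to the ring oxygen. The second is a terminal alkyne attached to a pyridine ring, at the ring carbon next to the nitrogen.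

What sits at the reacting atoms? C3 bears the fluorine and stands next to the carbonyl carbon. C7 bears a hydrogen and is bonded to the ring oxygen. On the alkyne, C8 carries the pyridine ring and C9 a hydrogen.

What becomes of the multiple bonds? Written with alternating bonds, the pyrone has double bonds at C4-C7 and C3-C1. C4-C7 drops to a single bond, and C3-C1 drops to a single bond. C1-C4 rises to a double bond. C9-C8 is a triple bond on the left and a double bond on the right.

What is the molecule on the right? It is one bicyclic lactone, with C3 and C7 as its bridgehead carbons, both drawn as stereocentres. Three bridges of two atoms each link the bridgeheads: the carbonyl carbon with the oxygen, a plain alkene, and an alkene bearing the pyridine ring.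

The class is one in which two molecules become one; a reaction energy here is the product side's energy less the reactant side's, taken between the separate, relaxed molecules of the two sides; the level is B3LYP-D3(BJ)/def2-SVP in the gas phase, for geometries and harmonic frequencies too; 298.15 K, every species an ideal gas at 1 atm.

This step's reaction energy is -42.6 kcal/mol in electronic energy and -25.0 kcal/mol in free energy: a correction of +17.6 kcal/mol.

The entropy term alone comes to +14.9 kcal/mol: the product is one molecule where two moved and turned freely, and that motion is now vibration; the remaining +2.7 kcal/mol of the correction comes from zero-point energy and thermal enthalpy.

Across all classes, over 22,021 computed steps in which two molecules become one (none larger than 28 non-hydrogen atoms), around a median of +18.1 kcal/mol, four in five of the corrections lie from +16.1 kcal/mol to +19.7 kcal/mol; a step of an unknown class can go by this: add 18.1 kcal/mol to its electronic reaction energy, give or take 2.0 kcal/mol. That count is mostly of cycloadditions, though, and a whole class of any kind can lie outside its margin, often at about 15 kcal/mol.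

+18.1 kcal/mol is the median correction of 389 counted steps of this one class; four in five of them lie from +16.6 kcal/mol to +18.9 kcal/mol; the step told here stands inside that range.

To estimate the reaction energy in free energy of a further step of this class, add 18.1 kcal/mol to its electronic reaction energy and allow 1.5 kcal/mol (how far that range reaches from its median); neither margin says how accurate a reaction energy is at this level: each measures the spread of the correction.

This step by the coarser rule: -24.5 kcal/mol, against -25.0 kcal/mol from the calculation, a gap of 0.5 kcal/mol, inside that rule's margin of 2.0 kcal/mol.

By the class's median, -42.6 kcal/mol plus 18.1 kcal/mol, the estimate for this step is -24.5 kcal/mol: a gap of 0.5 kcal/mol to the computed -25.0 kcal/mol, inside the class's margin of 1.5 kcal/mol; the two estimates are equally close.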